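`CC(=O)[N:6]([NH2:2])[CH:3](C)[C:4](=O)O`

Reading the drawing before anything else: N6 carries an acetyl group, C3 next to it carries a methyl group and one hydrogen, and the carboxylic acid carbon C4 hangs on C3. The step as drawn is `CC(=O)[N:6]([NH2:2])[CH:3](C)[C:4](=O)O>>[H]/[N:2]=[N+:6](/C(C)=O)[CH-:3]C.O=[CH:4]O`. A class here gathers steps in which the same bonds change; in this step a carbon-hydrogen bond forms, a carbon-carbon bond breaks, a hydrogen-nitrogen bond breaks and a nitrogen-nitrogen single bond becomes a double bond; its fellow members are steps that start from one molecule, from a public data set, recomputed here. In the steps of one class the same bonds change and the same ones share an atom; the members have at most 10 non-hydrogen atoms.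

Note to self on the starting molecule, `CC(=O)[N:6]([NH2:2])[CH:3](C)[C:4](=O)O`: it is an open chain with no ring anywhere, and it is the one reactant. N6 has three neighbours: N2, C3 and the acetyl carbon. N2 is the end of the chain on that side, an amino nitrogen with two hydrogens, and H2 is one of them. C3 has four neighbours: N6, C4, the methyl carbon and its hydrogen. C4 bears the carbonyl oxygen and the hydroxyl group, and its one link to the rest of the molecule is the bond to C3.

Now the changes. C3-C4 breaks, and that cuts the carboxyl carbon off the chain. N2-H2 breaks and C4-H2 forms: H2 is bonded to N2 on the left of the arrow and to C4 on the right. One molecule gives two. C4 ends up in formic acid, `O=CO`, where H2 takes the place that C3 held. The other product is `[H]/[N:2]=[N+:6](\[CH-:3]C)C(C)=O`. What is new in it: N2 bears a single hydrogen and is doubly bonded to N6, N6 has a formal positive charge, and C3 has a formal negative charge, with the methyl group and one hydrogen as its remaining substituents.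

Both barriers count from the minimum at the reactant end of the path, at B3LYP-D3(BJ)/def2-SVP in the gas phase, with geometries and harmonic frequencies of that level; in this class one molecule passes through the saddle point. The energy that vibrations keep at absolute zero, the zero-point energy, differs between starting point and saddle point: that difference is added to the electronic barrier. This step's barrier goes from 68.5 kcal/mol in electronic energy to 63.8 kcal/mol with zero-point energy: by -4.7 kcal/mol. In the 51 steps counted for this class the median correction is -5.3 kcal/mol, four in five from -6.0 kcal/mol to -4.7 kcal/mol; this step's correction lies at the upper end of that range. The rule to carry over: electronic barrier less 5.3 kcal/mol gives the barrier with zero-point energy, within 0.7 kcal/mol for at least four in five counted steps. Tried on this step: 68.5 kcal/mol with 5.3 kcal/mol taken off comes to 63.2 kcal/mol; the calculation gives 63.8 kcal/mol: 0.6 kcal/mol off, inside the margin.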